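Seen from the structures alone, the first question would be how the two molecules of this reaction are polarised: `Clc1ccc([C:4]#[N+:5][S-:9])cc1.CCO[C:7]#[CH:1]>>CCO[c:7]1[s:9][n:5][c:4](-c2ccc(Cl)cc2)[cH:1]1`. The step drawn here, read from left to right, is a 1,3-dipolar cycloaddition of a nitrile sulfide to an alkyne. Partner A is `[S-:9][N+:5]#[C:4]c1ccc(Cl)cc1`, which bears C4, N5 and S9, and partner B is `[CH:1]#[C:7]OCC`, which bears C1 and C7. In partner A, C4 carries the chlorophenyl ring and is triply bonded to N5, and N5 bears S9, which has a formal negative charge while N5 has a formal positive one. In partner B, the ethoxy group stands on C7, and C1 is the terminal carbon of the triple bond. Two bonds form, C4-C1 and S9-C7, so a five-membered ring closes from C4, N5, S9, C7 and C1. The bonds C4-N5 and C1-C7, both drawn triple, end up inside that ring. The chlorophenyl ring stays on C4, which in the product is joined to N5 and C1. C7 ends up bonded to S9, C1 and the ethoxy oxygen.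

The forecaster reasoned that the ethoxy group would push electron density onto C1 and that C7 would carry positive character. It reasoned that the chlorophenyl group would draw electron density and keep C4 electrophilic. The strongest interaction at the transition state should then lie between C1 and C4. That bond should also be clearly more advanced than the sulfur-carbon bond. The forecaster argued that large, polarisable sulfur would bond to C7 late and at long distance. From this picture it guessed one length for C4-C1 and one for S9-C7 at the transition state. The forecaster judged that a reactive dipole and the stable ring of the product would make the step strongly exothermic. It guessed a barrier in enthalpy counted from the weakly bound complex of the two molecules. The forecaster concluded that such a step should have an early transition state with both forming bonds still long.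

How long is each forming bond at the saddle point? For the carbon-carbon bond, the calculation has C4-C1 measuring 1.43 Å at the product end of the path and C4-C1 measuring 2.06 Å at the transition state. The forecast of 2.15 Å for C4-C1 is 0.09 Å longer than the calculated value and counts as a hit. For the sulfur-carbon bond, the computed path has S9-C7 measuring 1.76 Å at the product end of the path and S9-C7 measuring 3.53 Å at the transition state. The forecast of 2.60 Å for S9-C7 is 0.93 Å shorter than the calculated value.

Lengths give way to a second measure of the same geometry. Charges are IAO charges and bond orders are Wiberg bond orders in the IAO basis, at B3LYP-D3(BJ)/def2-SVP. The two forming bonds at the saddle point show a bond order of 0.35 for C4-C1 at the transition state and a bond order of 0.12 for S9-C7. The two multiple bonds of the partners stand at a bond order of 2.11 for C4-N5 and a bond order of 2.38 for C1-C7. How far has each forming bond moved toward the product? Expressed as progress along the path, C4-C1 has covered 28% of the way to its product bond order at the transition state. S9-C7 has covered 11% of the way to its product bond order. On average the two forming bonds stand at 19% of their change in bond order. The blind forecast that the transition state would be early holds: the saddle point is early. The path has a single stage.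

The frontier orbitals of the two partners come next. Which orbital pairing lies closer? The gap from the HOMO of partner A to the LUMO of partner B at B3LYP-D3(BJ)/def2-SVP, 7.2 eV, is larger than the gap from the HOMO of partner B to the LUMO of partner A at B3LYP-D3(BJ)/def2-SVP, 4.4 eV.

The energy of the step is the remaining question. Energies are given in enthalpy at B3LYP-D3(BJ)/def2-TZVP//B3LYP-D3(BJ)/def2-SVP in the gas phase, unless something else is named, and a barrier is counted from the complex of the two partners. The overall balance of the step is a -75.5 kcal/mol reaction energy in enthalpy between the minima at the two ends of the path at B3LYP-D3(BJ)/def2-TZVP//B3LYP-D3(BJ)/def2-SVP in the gas phase. Reaching the saddle point requires distortion of both molecules. The electronic distortion energy of partner B at B3LYP-D3(BJ)/def2-SVP in the gas phase, 6.4 kcal/mol, is smaller than that of partner A, 11.3 kcal/mol. Next to that cost stands an electronic interaction energy of -14.5 kcal/mol between the two distorted partners at the transition state at B3LYP-D3(BJ)/def2-SVP in the gas phase. Last of all stands the climb from the complex, method by method. On the geometries optimised at B3LYP-D3(BJ)/def2-SVP, the saddle point's and those of the minima on both sides, the barrier in enthalpy above the complex of the two partners in the gas phase comes to 10.1 kcal/mol at B3LYP-D3(BJ)/def2-SVP, 15.3 kcal/mol at M06-2X/6-311+G(d,p), 13.3 kcal/mol at M06-2X/6-31G(d), 15.6 kcal/mol at ωB97M-V/def2-TZVP and 11.3 kcal/mol at B3LYP-D3(BJ)/def2-TZVP. The blind forecast of 10.5 kcal/mol for the barrier in enthalpy above the complex of the two partners at B3LYP-D3(BJ)/def2-TZVP//B3LYP-D3(BJ)/def2-SVP in the gas phase lies 0.8 kcal/mol under the calculated value and counts as a hit. For steps of this kind the more reliable ωB97M-V/def2-TZVP puts the reaction energy about 10 kcal/mol lower than B3LYP-D3(BJ)/def2-TZVP does, which would make it about -86 kcal/mol in enthalpy for this step.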